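`C[C:8](=[O:4])/[CH:3]=[CH:5]/Cl.C[CH:6]=[CH2:2]`

What does exchanging the methyl group on C6 for a 2-furyl group do to the barrier of the addition `C[C:8](=[O:4])/[CH:3]=[CH:5]/Cl.C[CH:6]=[CH2:2]>>C[C:8]1=[CH:3][C@H:5](Cl)[C@H:6](C)[CH2:2][O:4]1`?

In the enone `C[C:8](=[O:4])/[CH:3]=[CH:5]/Cl` a chlorine sits on C5, and C8 carries a methyl group and the oxygen O4. In the alkene `C[CH:6]=[CH2:2]` the methyl group sits on C6 and C2 is a methylene end. The second member has the alkene `c1coc([CH:6]=[CH2:2])c1`, with a 2-furyl group on that same C6. Two bonds form, C5-C6 and O4-C2, and a ring of six atoms closes. C6-C2, C5-C3 and C8-O4 each drop to a single bond, and C3-C8 rises to a double bond. The varied group thus sits directly on an atom that gains a bond.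

The forecaster reasoned that the chlorinated enone would need an electron-rich alkene. It reasoned that the barrier should hang mainly on how well the group on C6 raises the filled orbital of the alkene and carries a positive charge at C6. It expected only weak help from a methyl group. It expected the 2-furyl ring to push electron density into the vinyl unit and to spread that charge over the ring. The forecaster concluded that the 2-furyl member would have the lower barrier by a clear gap.

The level is ωB97M-V/def2-TZVP//B3LYP-D3(BJ)/def2-SVP in the gas phase, the energies are given in electronic energy and a barrier is counted from the separated molecules, unless something else is named. The blind forecast that the 2-furyl member would have the lower barrier holds: the barrier in electronic energy above the separated molecules at ωB97M-V/def2-TZVP//B3LYP-D3(BJ)/def2-SVP in the gas phase for the methyl member, 26.5 kcal/mol, is higher than that for the 2-furyl member, 24.9 kcal/mol. As for the size of the gap, the blind forecast of 4.0 kcal/mol for the gap by which the 2-furyl member would lie below the other, both barriers taken in electronic energy above the separated molecules at ωB97M-V/def2-TZVP//B3LYP-D3(BJ)/def2-SVP in the gas phase, came out 2.4 kcal/mol too large. In the calculation, the barrier in electronic energy above the separated molecules at ωB97M-V/def2-TZVP//B3LYP-D3(BJ)/def2-SVP in the gas phase of the 2-furyl member lies 1.6 kcal/mol below that of the methyl member. A second pair of barriers stands beside these: the barrier in electronic energy above the separated molecules at B3LYP-D3(BJ)/def2-SVP in the gas phase for the methyl member, 19.4 kcal/mol, is higher than that for the 2-furyl member, 18.0 kcal/mol.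

Now the transition states. The bond to look at next is C5-C6, which forms at the carbon that bears the varied group. C5-C6 at the transition state of the 2-furyl member, 2.15 Å, is longer than that bond at the transition state of the methyl member, 2.08 Å. The other new bond joins O4 to C2. O4-C2 at the transition state of the 2-furyl member, 1.91 Å, is shorter than that bond at the transition state of the methyl member, 2.05 Å. By bond order is meant the Wiberg bond order in the IAO basis, at B3LYP-D3(BJ)/def2-SVP. Turning to the progress of the two forming bonds, the two members are about the same in the mean share of their change in bond order that the two forming bonds have made and the synchronicity, all at the transition state. Along the path, the transition state is central in both members.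

Each member closes to its own ring, `CC1=C[C@H](Cl)[C@H](C)CO1` and `CC1=C[C@H](Cl)[C@H](c2ccco2)CO1`. At that end of the path, the reaction energy in electronic energy between the separate, relaxed molecules of the two sides at ωB97M-V/def2-TZVP//B3LYP-D3(BJ)/def2-SVP in the gas phase for the methyl member, -32.5 kcal/mol, is lower than that for the 2-furyl member, -29.0 kcal/mol.

Does the C5-C6 distance at the transition state go along with the barrier in this pair?

In this pair the lower barrier in electronic energy above the separated molecules at ωB97M-V/def2-TZVP//B3LYP-D3(BJ)/def2-SVP in the gas phase goes with the longer C5-C6 distance at the transition state.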